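`C/[N:4]=[N+:7](\C)[N-:1]c1c(F)c(F)c(F)c(F)c1F.C[C:9]#[CH:2]>>C[N:4]1[N:7](C)[N:1](c2c(F)c(F)c(F)c(F)c2F)[CH:2]=[C:9]1C`

`C/[N:4]=[N+:7](\C)[N-:1]c1ccccc1.C[C:9]#[CH:2]>>C[N:4]1[N:7](C)[N:1](c2ccccc2)[CH:2]=[C:9]1C`

One class holds both reactions shown: taken from left to right as drawn, either one is a 1,3-dipolar cycloaddition of an azimine to an alkyne.

One group separates the two structures: N1 carries a pentafluorophenyl ring in the pentafluorophenyl member and a phenyl ring in the phenyl member. The left-hand side of each reaction holds two molecules, an open-chain azimine and propyne. The azimine is a chain of three nitrogens, N4, N7 and N1, with a double bond between N4 and N7, a formal plus charge on N7 and a formal minus charge on N1. Propyne has its triple bond between C9, which carries the methyl group, and C2, the end carbon with the hydrogen. The right-hand side holds one molecule, a five-membered ring running N4, N7, N1, C2, C9. Two new bonds close that ring: N4-C9 and N1-C2. Nothing comes apart on the drawing, since every atom keeps its neighbours from the left-hand side. N4-N7 drops to a single bond. C9-C2, triple on the left-hand side, is a double bond on the right-hand side. The formal charges are gone from the ring. All of this goes for both members. On the left-hand side the changed group hangs on N1, the end of the nitrogen chain. On the right-hand side it hangs on N1 again, now a ring atom between N7 and C2. N1 takes the new bond N1-C2, so the group sits directly on an atom whose bonds change.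

Neither the kind of energy nor the medium changes: each number is an electronic reaction energy in the gas phase; structures are not part of the comparison: reactants and products are those optimised at B3LYP-D3(BJ)/def2-SVP for both levels; a difference of 1.0 kcal/mol or less is too close to call; above that, the lower reaction energy is the more negative or less positive one; right-hand side less left-hand side, taken between the separate, relaxed molecules of the two sides: that is either member's reaction energy.

Taken at B3LYP/def2-SVP, the reaction energy is -45.1 kcal/mol in the pentafluorophenyl member's case and -58.5 kcal/mol in the phenyl member's: the phenyl member is lower in reaction energy by 13.4 kcal/mol.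

At B3LYP-D3(BJ)/def2-SVP the pentafluorophenyl member shows a reaction energy of -52.7 kcal/mol, the phenyl member one of -65.6 kcal/mol; the difference comes to 12.9 kcal/mol, and the lower value belongs to the phenyl member.

Subtracting the pentafluorophenyl member's reaction energy from the phenyl member's gives the energy of a formal exchange: the phenyl member's reaction forwards, the pentafluorophenyl member's backwards.

On going from B3LYP/def2-SVP to B3LYP-D3(BJ)/def2-SVP the reaction energy of the pentafluorophenyl member shifts by -7.6 kcal/mol, the one of the phenyl member by -7.1 kcal/mol; the difference reads -13.4 kcal/mol at B3LYP/def2-SVP and -12.9 kcal/mol at B3LYP-D3(BJ)/def2-SVP and so changes by 0.5 kcal/mol.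

Within the class (570 counted pairs from 377 reactions), by size, reaction energies shift by 8.0 kcal/mol in the median and differences change by 0.4 kcal/mol; eight in ten differences change by no more than 0.9 kcal/mol; a lower member can be named at B3LYP/def2-SVP in 460 pairs: at B3LYP-D3(BJ)/def2-SVP the same member is lower in 424, the other in none, and the call is too close in 36; that count includes this pair.

For a pair of the class that was not counted, take the difference as it stands at B3LYP/def2-SVP and use that value at B3LYP-D3(BJ)/def2-SVP: eight pairs out of ten stay within 0.9 kcal/mol; in 424 of the 460 ranked pairs the lower member stays the same; the 0.4 kcal/mol of a difference compares with 8.0 kcal/mol for a reaction energy on its own: at least double; whether either level is right in itself, these counts do not say.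

This pair's own difference changes by 0.5 kcal/mol between the two settings, within the rule's 0.9 kcal/mol; and the phenyl member keeps the lower reaction energy from B3LYP/def2-SVP to B3LYP-D3(BJ)/def2-SVP.

How often such an estimate holds was counted on some computed cases of the class; for further cases it may hold less often.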